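`CC[CH:7]([C-:5]=[NH2+:6])[O:3]C`

The single change between the two structures is the group on O3: a methyl group in `CC[CH:7]([C-:5]=[NH2+:6])[O:3]C`, a hydrogen in `CC[CH:7]([OH:3])[C-:5]=[NH2+:6]`. Everything else is drawn alike. An ethyl group sits on C7, C7 carries O3 and is bonded to C5, and C5, drawn with a negative formal charge, is doubly bonded to N6, drawn with a positive one. The labelled reaction of the methyl member is `CC[CH:7]([C-:5]=[NH2+:6])[O:3]C>>CC/[CH:7]=[C:5](/[O:3]C)[NH2:6]`, and that of the hydrogen member is `CC[CH:7]([C-:5]=[NH2+:6])[OH:3]>>CC/[CH:7]=[C:5](/[OH:3])[NH2:6]`.

Reading reactant against product gives the bonds that change. C7-O3 breaks and C5-O3 forms, so the oxygen group is found on the neighbouring carbon in the product. C5-C7 rises to a double bond, and C5-N6 drops to a single bond, which removes both formal charges. The three reacting atoms C5, C7 and O3 make up a three-membered ring at the saddle point. The varied group therefore sits directly on a reacting atom, the one atom that belongs to both the forming and the breaking bond.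

What does a methyl group in place of hydrogen on that oxygen do to the barrier? How long are the two bonds to O3 at each saddle point? Where do the two products stand in energy?

For the energies a convention is needed: energies are given in electronic energy at B3LYP-D3/TZVP in the gas phase, unless something else is named, and a barrier is counted from the reactant as the data set optimised it on its own. The energies are the RGD1 data set's own, at B3LYP-D3/TZVP; the set assigned each saddle point to its reaction with a trained classifier and reports no path followed from any of them at a DFT level; bond orders and charges are ours, at B3LYP-D3(BJ)/def2-SVP on the data set's geometries. On the barrier the calculation gives a plain statement: going from the hydrogen member to the methyl member lowers the barrier in electronic energy at B3LYP-D3/TZVP in the gas phase (above the reactant as the data set optimised it on its own) by 2.3 kcal/mol, from 49.5 kcal/mol to 47.2 kcal/mol.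

The transition states come next, taken one bond at a time. O3 is bonded to C7 in the reactant and to C5 in the product, and at the saddle point both distances can be read. For the methyl member the calculation gives that C5-O3 at the transition state of the methyl member, 1.84 Å, is shorter than C7-O3, 1.93 Å. For the hydrogen member it gives that C7-O3 at the transition state of the hydrogen member, 1.95 Å, is longer than C5-O3, 1.86 Å.

How far each bond has changed is counted in bond orders: bond orders are Wiberg bond orders in the IAO basis, at B3LYP-D3(BJ)/def2-SVP on the data set's geometries. Set side by side, the two members are about the same in the C5-O3 distance, the C7-O3 distance, the share of its change in bond order that C5-O3 has made and the share of its change in bond order that C7-O3 has made, all at the transition state. On the position of the saddle point between reactant and product, the calculation finds that the transition state is central in both members.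

What remains is the energy of the product side, where the two members again differ only in the group on O3: the reaction energy in electronic energy at B3LYP-D3/TZVP in the gas phase (between the molecules of the two sides, each as the data set optimised it on its own) for the hydrogen member, -33.6 kcal/mol, is higher than that for the methyl member, -34.7 kcal/mol.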